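`C[C:8](C)=[C:9]=O.c1csc([C:6]#[CH:4])c1`

How much does it matter for this ketene and alkyne ring closure whether C6 carries a 2-thienyl group or a chloro group?

Let us begin with the drawings, before any energy comes in. The 2-thienyl member is `C[C:8](C)=[C:9]=O.c1csc([C:6]#[CH:4])c1>>C[C:8]1(C)[C:9](=O)[C:6](c2cccs2)=[CH:4]1`, and the chloro member is `C[C:8](C)=[C:9]=O.Cl[C:6]#[CH:4]>>C[C:8]1(C)[C:9](=O)[C:6](Cl)=[CH:4]1`. In the ketene, C8 carries two methyl groups and C9 carries the oxygen. In the alkyne, C4 carries a hydrogen and C6 carries the group we are changing. That group stands directly on an atom that gains a bond, and nothing else differs between the two reactions. C9-C6 forms and C8-C4 forms, closing a four-membered ring. C8-C9 drops to a single bond, and C6-C4 is drawn triple on the left and double on the right.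

Now, what would one expect from these structures alone? The forecaster reasoned that the thienyl ring would push electron density toward the reacting carbons. It expected the alkyne to become a better donor toward C9. The chloro group was thought to withdraw electron density and return only a weak share through its lone pairs. The forecaster concluded that the 2-thienyl member would have the lower barrier and guessed a size for the gap.

Unless something else is named, an energy here is an electronic energy at ωB97M-V/def2-TZVP on geometries from B3LYP-D3(BJ)/def2-SVP in the gas phase, and a barrier is counted from the separated molecules. The blind forecast that the 2-thienyl member would have the lower barrier holds: the barrier in electronic energy above the separated molecules at ωB97M-V/def2-TZVP//B3LYP-D3(BJ)/def2-SVP in the gas phase for the 2-thienyl member, 29.1 kcal/mol, is lower than that for the chloro member, 31.0 kcal/mol. As for the size of the gap, the blind forecast of 4.0 kcal/mol for the gap by which the 2-thienyl member would lie below the other, both barriers taken in electronic energy above the separated molecules at ωB97M-V/def2-TZVP//B3LYP-D3(BJ)/def2-SVP in the gas phase, came out 2.1 kcal/mol too large. Going from the 2-thienyl member to the chloro member, the barrier in electronic energy above the separated molecules at ωB97M-V/def2-TZVP//B3LYP-D3(BJ)/def2-SVP in the gas phase of the chloro member lies 1.9 kcal/mol above that of the 2-thienyl member.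

Now let us look inside each transition state, beginning where the change was made. The charges are IAO charges and the bond orders are of Wiberg's kind, in the IAO basis, at B3LYP-D3(BJ)/def2-SVP. The group stands on C6. The bond to ask about is C9-C6, and beside it C8-C4. At the transition state of the 2-thienyl member, C8-C4 is less advanced than C9-C6, and at the transition state of the chloro member, C8-C4 is less advanced than C9-C6. On the position along the path, the transition state is early in both members.

Next, take the two alkyne carbons one at a time. At C6 itself, the charge on C6 at the transition state of the 2-thienyl member, 0.01 e, is more positive than that at the transition state of the chloro member, -0.05 e. Its neighbour C4 shows a charge of -0.13 e on C4 at the transition state of the 2-thienyl member, and beside it stands a charge of -0.15 e on C4 at the transition state of the chloro member. For the remaining measures of the ketene carbons and the forming bonds, the two members are about the same in the mean share of their change in bond order that the two forming bonds have made, the charge on C8, the charge on C9 and the synchronicity, all at the transition state.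

Then we can ask where the step ends. Here, the reaction energy in electronic energy between the separate, relaxed molecules of the two sides at ωB97M-V/def2-TZVP//B3LYP-D3(BJ)/def2-SVP in the gas phase for the 2-thienyl member, -45.5 kcal/mol, is higher than that for the chloro member, -50.6 kcal/mol.

Finally, you can read the barriers once more on the geometry's own terms: the barrier in electronic energy above the separated molecules at B3LYP-D3(BJ)/def2-SVP in the gas phase for the chloro member, 24.1 kcal/mol, is higher than that for the 2-thienyl member, 22.9 kcal/mol.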